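I start with what both reactions share. Each reactant holds a four-membered ring with a ketone in it and one carbon-carbon double bond. Each one opens to a chain, and the labelled atoms do the same work in both: `C[C:3]1=[CH:5][C:4](=O)[C@:9]1(C)c1ccncc1>>C/[C:3]([CH:5]=[C:4]=O)=[C:9](/C)c1ccncc1` and `COC[C@@:9]1(C)[C:4](=O)[CH:5]=[C:3]1C>>COC/[C:9](C)=[C:3](\C)[CH:5]=[C:4]=O`. I read the bonds off the drawings one at a time. C4-C9 breaks. C4-C5 rises to a double bond, and C4 keeps its oxygen. C3-C9 rises to a double bond. C5-C3 drops to a single bond. C3 and C9 each carry a methyl group in both reactants, and C5 carries a hydrogen.

Now the one difference. It is the group on C9. In `C[C:3]1=[CH:5][C:4](=O)[C@:9]1(C)c1ccncc1` that group is 4-pyridyl, and in `COC[C@@:9]1(C)[C:4](=O)[CH:5]=[C:3]1C` it is methoxymethyl. I place it exactly: the change sits directly on a reacting atom. C9 is one end of the bond that breaks and one end of C3-C9.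

That gives me three questions, and I take them in turn. What does the swap do to the barrier? Does the breaking bond look different at the saddle point? Where does each path end?

The barrier comes first, and for that I need energies. Unless something else is named, an energy here is an electronic energy at ωB97M-V/def2-TZVP on geometries from B3LYP-D3(BJ)/def2-SVP in the gas phase, and a barrier is counted from the minimum at the reactant end of the path. The calculation settles the question for this pair: from the methoxymethyl member to the 4-pyridyl member the barrier in electronic energy above the minimum at the reactant end of the path at ωB97M-V/def2-TZVP//B3LYP-D3(BJ)/def2-SVP in the gas phase goes down by 2.4 kcal/mol, from 31.8 kcal/mol to 29.4 kcal/mol.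

Next I go to the saddle points. The bond to ask about is C4-C9, with the varied group on one of its ends. I need a scale for bond change. The bond orders are of Wiberg's kind, in the IAO basis, at B3LYP-D3(BJ)/def2-SVP. How long is C4-C9 in each member at the saddle point, and how far has it come? The two members are about the same in the C4-C9 distance and the share of its change in bond order that C4-C9 has made, all at the transition state.

Where on the path do the two saddle points sit? The transition state is late in both members.

I turn to the far end of each path, the open chains `C/C(C=C=O)=C(/C)c1ccncc1` and `COC/C(C)=C(\C)C=C=O`. How do the two ends compare? The reaction energy in electronic energy between the minima at the two ends of the path at ωB97M-V/def2-TZVP//B3LYP-D3(BJ)/def2-SVP in the gas phase for the 4-pyridyl member, 2.2 kcal/mol, is lower than that for the methoxymethyl member, 5.1 kcal/mol.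

One look remains. I go back to the barriers, now from the calculation that built the geometries. Here I find a barrier of 24.7 kcal/mol in electronic energy above the minimum at the reactant end of the path at B3LYP-D3(BJ)/def2-SVP in the gas phase for the 4-pyridyl member. Beside it stands a barrier of 27.9 kcal/mol in electronic energy above the minimum at the reactant end of the path at B3LYP-D3(BJ)/def2-SVP in the gas phase for the methoxymethyl member.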